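`C=C(C)[CH:6]=[O:8].[CH3:9][CH2:1][CH3:7]`

Six reacting atoms make up the ring in which the bonds change at the saddle point, C6, O8, H9, C9, C1 and C7 in that order round it: `C=C(C)[CH:6]=[O:8].[CH3:9][CH2:1][CH3:7]>>[CH2:9]=[CH2:1].C=C(C)[CH:6]([OH:8])[CH3:7]`. The steps of one class all share one pattern of changing bonds between the same elements; in this step a carbon-carbon bond forms, a hydrogen-oxygen bond forms, a carbon-carbon bond breaks, a carbon-hydrogen bond breaks, a carbon-carbon single bond becomes a double bond and a carbon-oxygen double bond becomes a single bond; the members are steps that start from two molecules, taken from a public data set and computed anew. Of a structure only the changing bonds, and which of them have an atom in common, decide on membership; 10 non-hydrogen atoms is the largest member's size.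

One molecule is methacrolein, `C=C(C)[CH:6]=[O:8]`, an aldehyde: C6 is the carbonyl carbon, double-bonded to O8, and it carries one hydrogen and an isopropenyl group. The other is propane, `[CH3:9][CH2:1][CH3:7]`, a chain of three carbons: C1 is the central methylene, with C7 as the methyl group at one end and C9 as the methyl group at the other, and H9 is one of the three hydrogens on C9. Two bonds break, both in propane: C1-C7 and C9-H9. Two bonds form: C7-C6, which joins the methyl carbon C7 to the carbonyl carbon, and H9-O8, which puts the hydrogen from C9 on the oxygen. C6-O8 drops to a single bond, and C1-C9 rises to a double bond. C1 and C9, with two hydrogens each, make up ethene, `[CH2:9]=[CH2:1]`. New in the other product, `C=C(C)[CH:6]([CH3:7])[OH:8]`, is a secondary alcohol centre: C6 now bears C7 as a methyl group, and O8 bears the former H9 as a hydroxyl group.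

The two barriers told here count from the separated molecules; in this class two molecules meet at the saddle point; all at B3LYP-D3(BJ)/def2-SVP in the gas phase, the geometries and harmonic frequencies too. The energy that vibrations keep at absolute zero, the zero-point energy, differs between starting point and saddle point: that difference is added to the electronic barrier. This step's barrier: 94.1 kcal/mol in electronic energy, 90.8 kcal/mol with zero-point energy; the correction is -3.3 kcal/mol. 48 steps of the class are counted: their median correction is -2.1 kcal/mol, and four of five run from -3.6 kcal/mol to -0.9 kcal/mol; this step's correction lies inside that range. With 2.1 kcal/mol taken off, the electronic barrier met the barrier with zero-point energy within 1.5 kcal/mol in at least four of five counted steps; the same serves for a further step of the class. Here: 92.0 kcal/mol with the median correction, 90.8 kcal/mol by the calculation: 1.2 kcal/mol apart, inside the margin.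

How often such an estimate holds was counted on some computed cases of the class; for further cases it may hold less often.

For steps of this kind the more reliable ωB97M-V/def2-TZVP puts the electronic barrier about 9 kcal/mol higher than B3LYP-D3(BJ)/def2-SVP does, which would make it about 103 kcal/mol for this step.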